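A: Start with the left-hand structure, `COC(=O)[C:5]1=[C:1](C(OC)OC)[C@H:6]2O[C@@H:2]1[CH:9]=[CH:7]2`. The ester group sits on C5 and the dimethoxymethyl group sits on C1, and these two carbons share a double bond. C5 is bonded to the bridgehead C2, and C1 is bonded to the bridgehead C6. One oxygen bridges C2 and C6. C7 and C9, each with one hydrogen, share the second double bond.

B: And the whole step as drawn?

A: The step runs `COC(=O)[C:5]1=[C:1](C(OC)OC)[C@H:6]2O[C@@H:2]1[CH:9]=[CH:7]2>>COC(=O)[C:5]#[C:1]C(OC)OC.o1[cH:6][cH:7][cH:9][cH:2]1`. As drawn, from left to right, this step is a retro-Diels-Alder loss of an alkyne from a 7-oxanorbornadiene to a furan.

B: Which bonds go?

A: Two bonds break: C6-C1 and C2-C5. C5 and C1 are left joined by a triple bond in `COC(=O)C#CC(OC)OC`, with the ester group and the dimethoxymethyl group at its two ends. C2, C9, C7, C6 and the bridge oxygen make up the five-membered ring of `c1ccoc1`.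

B: What would one expect from those groups, with the drawing alone in hand?

A: The forecaster reasoned that nothing else would rearrange. It expected one transition state and a path in one stage, with both bonds lengthening in a single motion.

B: Both bonds alike?

A: The forecaster argued that they would differ. The forecaster reasoned that the ester group on C5 could delocalize charge building up there as C2-C5 loosened. The dimethoxymethyl group on C1 was thought to withdraw by induction alone. The forecaster concluded that C2-C5 would lead and that C6-C1 would lag.

B: And the position of the transition state?

A: The forecaster reasoned that the drive toward the furan would keep the reaction close to thermoneutral or mildly favourable. That should put the transition state roughly midway. The forecaster judged it central.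

B: How steep should the climb be?

A: The forecaster argued that an oxygen-bridged adduct should open more easily than an all-carbon analogue, since the furan would be gained.

B: Then to the calculation. In what terms do we follow the path?

A: Energies are given in electronic energy at B3LYP-D3(BJ)/def2-SVP in the gas phase, unless something else is named, and a barrier is counted from the minimum at the reactant end of the path. Also, the bond orders are of Wiberg's kind, in the IAO basis.

B: Where do the atoms stand near the start of the stretch?

A: Look at the two bridgehead bonds. At 2% of the stretch of the path in which the bonds change the electronic energy at B3LYP-D3(BJ)/def2-SVP in the gas phase is 8.4 kcal/mol above the minimum at the reactant end of the path, with C6-C1 at 1.64 Å (bond order 0.90), C2-C5 at 1.65 Å (0.89).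

B: Does the path break into stages?

A: The blind forecast that the path would run in one stage holds: the path runs in one stage.

B: Where on the stretch does the top sit?

A: The transition state lies at 45% of the stretch of the path in which the bonds change. As for its character, the blind forecast that the transition state would be central does not hold: judged by how far the bond changes have come, the transition state is late.

B: How high is it?

A: The top of the path carries a barrier in electronic energy above the minimum at the reactant end of the path at B3LYP-D3(BJ)/def2-SVP in the gas phase that comes to 32.9 kcal/mol. Right beside it stands a barrier in electronic energy above the minimum at the reactant end of the path at ωB97M-V/def2-TZVP//B3LYP-D3(BJ)/def2-SVP in the gas phase that comes to 38.9 kcal/mol. The blind forecast of 29.0 kcal/mol for the barrier in electronic energy above the minimum at the reactant end of the path at B3LYP-D3(BJ)/def2-SVP in the gas phase lies 3.9 kcal/mol under the calculated value.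

B: And the two breaking bonds, do they go one after the other?

A: On the sequence, the blind forecast that C2-C5 would change before C6-C1 along the path does not hold: along the path C2-C5 and C6-C1 change together. C2-C5 is half changed at 38% of the stretch of the path in which the bonds change, and C6-C1 is half changed at 39% of that stretch. At the transition state, C2-C5 and C6-C1 are about equally far along.

B: What is there to see on the far side of the top?

A: The same two bonds again. At 97% of the stretch of the path in which the bonds change the electronic energy at B3LYP-D3(BJ)/def2-SVP in the gas phase is 22.4 kcal/mol above the minimum at the reactant end of the path, with C6-C1 at 2.66 Å (bond order 0.06), C2-C5 at 2.70 Å (0.05). The point at 97% of that stretch is not the path's end: its energy stands 9.7 kcal/mol above the minimum at the product end of the path. The calculation gives a reaction energy of 12.7 kcal/mol in electronic energy between the minima at the two ends of the path at B3LYP-D3(BJ)/def2-SVP in the gas phase. At this level and between these minima, the reaction comes out more uphill than the forecaster's guess of close to thermoneutral or mildly favourable.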